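The methyl member: `C[C:7](C)=[CH2:4].Clc1ccc([C:1](=[O:8])[O:2][OH:3])cc1>>C[C:7]1(C)[CH2:4][O:3]1.Clc1ccc([C:1]([OH:8])=[O:2])cc1`. The bromo member: `C[C:7](Br)=[CH2:4].Clc1ccc([C:1](=[O:8])[O:2][OH:3])cc1>>C[C@:7]1(Br)[CH2:4][O:3]1.Clc1ccc([C:1]([OH:8])=[O:2])cc1`. The two reactions shown share their class: either one, taken from left to right as drawn, is an epoxidation of an alkene by a peracid (the Prilezhaev reaction).

Single change between the two: the methyl group on C7 in the methyl member is a bromine atom in the bromo member. Left-hand side, for each: two separate molecules. One is the alkene, with a double bond between C4 and C7; C4 is a methylene end, and C7 carries a methyl group plus the varied group, so two methyl groups in the methyl member, one methyl group and the bromine in the bromo member. The other is the peracid: a chlorinated benzene ring bearing C1, with O8 double-bonded to C1 and the chain O2-O3-H3 on it. Right-hand side, again two molecules: an epoxide, whose three-membered ring is C4, C7 and O3, and the carboxylic acid, with O2 double-bonded to C1 and O8 carrying the former H3.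

Bond bookkeeping, good for both members. New on the right: C4-O3, C7-O3 and H3-O8. Gone: O3-H3 and O3-O2. C4-C7 drops to a single bond, O2-C1 rises to a double bond and C1-O8 drops to a single bond.

Where the changed group sits: directly on C7, an atom whose bonds change. On the left C7 is an alkene carbon; on the right it is a ring carbon bonded to O3.

Lower means more negative or less positive, and a lower member is named only where the two differ by more than 1.0 kcal/mol; what is compared throughout is the electronic reaction energy in the gas phase; structures are not part of the comparison: reactants and products are those optimised at B3LYP-D3(BJ)/def2-SVP for both levels; one definition serves both members: right-hand side less left-hand side, taken between the separate, relaxed molecules of the two sides. At B3LYP-D3(BJ)/def2-SVP the reaction energy of the methyl member is -50.0 kcal/mol and that of the bromo member -49.3 kcal/mol; neither is named as the lower, since 0.7 kcal/mol is too close to call. At ωB97M-V/def2-TZVP, -52.0 kcal/mol is computed as the reaction energy of the methyl member, -50.9 kcal/mol as that of the bromo member; the difference comes to 1.1 kcal/mol, and the lower value belongs to the methyl member. The bromo member's reaction energy less the methyl member's equals the energy of an exchange on paper, in which the bromo member's reaction runs forwards and the methyl member's backwards. On going from B3LYP-D3(BJ)/def2-SVP to ωB97M-V/def2-TZVP the reaction energy of the methyl member shifts by -2.0 kcal/mol, the one of the bromo member by -1.6 kcal/mol; the difference reads +0.7 kcal/mol at B3LYP-D3(BJ)/def2-SVP and +1.1 kcal/mol at ωB97M-V/def2-TZVP and so changes by 0.4 kcal/mol. The count for this class covers 756 pairs built from 492 reactions: a reaction energy shifts by 1.8 kcal/mol in the median, a difference by 0.2 kcal/mol (sizes only); eight in ten differences change by 0.5 kcal/mol at most; ranking is possible at B3LYP-D3(BJ)/def2-SVP for 418 pairs: at ωB97M-V/def2-TZVP the ranking comes out the same in 390, opposite in none, too close to call in 28; this pair is one of the pairs counted for the class. Looking ahead to the next pair of this class, the difference at B3LYP-D3(BJ)/def2-SVP is kept as the estimate at ωB97M-V/def2-TZVP, with 0.5 kcal/mol either way covering eight cases out of ten; the ranking is kept in 390 of 418 ranked pairs; for a single reaction energy the median shift is 1.8 kcal/mol: at least twice a difference's 0.2 kcal/mol; the 0.5 kcal/mol reflects how the differences scatter, not how accurate either level is. This pair's own difference changes by 0.4 kcal/mol between the two settings, within the rule's 0.5 kcal/mol; at B3LYP-D3(BJ)/def2-SVP no lower member can be named, while at ωB97M-V/def2-TZVP the methyl member lies lower.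

How often such an estimate holds was counted on some computed cases of the class; for further cases it may hold less often.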